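The bonds to be made and broken can be read straight from `CC[C:7](=O)[O:5]/[CH:4]=[N:9]/C1OCCO1>>CC[C:7](=O)[N:9](C1OCCO1)[CH:4]=[O:5]`: N9-C7 forms and O5-C7 breaks. The acyl carbon C7 carries an ethyl group and a carbonyl oxygen on both sides of the arrow; what it swaps is its link to O5 for a link to N9. In the same step C4-O5 rises to a double bond and C4-N9 drops to a single bond. The five-membered ring with its two oxygens stays as drawn on both sides.

As drawn, from left to right, this step is a Mumm rearrangement.

A chemist planning this wants one figure for the effort of getting over the top. How high is that barrier, and which of the figures for one and the same saddle point is meant by it? Which kind of energy is quoted, and where does the count start?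

Unless the sentence names something else, read every energy as electronic energy at ωB97M-V/def2-TZVP on geometries from B3LYP-D3(BJ)/def2-SVP in the gas phase and every barrier as measured from the reactant at its lowest located minimum. On that footing the bare climb is a barrier that comes to 23.4 kcal/mol above the reactant at its lowest located minimum, in electronic energy at ωB97M-V/def2-TZVP//B3LYP-D3(BJ)/def2-SVP in the gas phase.

The vibrations come in one layer at a time. The first layer brings a barrier that comes to 22.8 kcal/mol above the reactant at its lowest located minimum, in electronic energy with zero-point energy at ωB97M-V/def2-TZVP//B3LYP-D3(BJ)/def2-SVP in the gas phase. The enthalpy of activation is the heat that must go in, at constant pressure, to take the reactant up to the saddle point. The calculation places it at a barrier that comes to 22.4 kcal/mol above the reactant at its lowest located minimum, in enthalpy at ωB97M-V/def2-TZVP//B3LYP-D3(BJ)/def2-SVP in the gas phase. The free energy then stands at a barrier that comes to 24.1 kcal/mol above the reactant at its lowest located minimum, in free energy (harmonic, 1 atm) at ωB97M-V/def2-TZVP//B3LYP-D3(BJ)/def2-SVP in the gas phase. Changing how the softest vibrations are handled leads to a barrier that comes to 23.6 kcal/mol above the reactant at its lowest located minimum, in free energy (low modes after Grimme, 1 atm) at ωB97M-V/def2-TZVP//B3LYP-D3(BJ)/def2-SVP in the gas phase. Switching the standard state brings a barrier that comes to 24.1 kcal/mol above the reactant at its lowest located minimum, in free energy (harmonic, 1 M) at ωB97M-V/def2-TZVP//B3LYP-D3(BJ)/def2-SVP in the gas phase and a barrier that comes to 23.6 kcal/mol above the reactant at its lowest located minimum, in free energy (low modes after Grimme, 1 M) at ωB97M-V/def2-TZVP//B3LYP-D3(BJ)/def2-SVP in the gas phase.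

Now the starting point of the count. Only one molecule goes in, so no pair of partners comes into it. The path has a minimum at its reactant end, a starting point of its own, and from there the climb comes out as a barrier that comes to 19.7 kcal/mol above the minimum at the reactant end of the path, in electronic energy at ωB97M-V/def2-TZVP//B3LYP-D3(BJ)/def2-SVP in the gas phase.

Where does the step lead, once the acyl group stands on N9? The path ends with a reaction energy of -14.3 kcal/mol between the minima at the two ends of the path, in electronic energy at ωB97M-V/def2-TZVP//B3LYP-D3(BJ)/def2-SVP in the gas phase. The method used for the geometries has a reaction energy of -18.0 kcal/mol between the minima at the two ends of the path, in electronic energy at B3LYP-D3(BJ)/def2-SVP in the gas phase.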